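A synthetic chemist starts with what hangs where on the drawing. The tert-butoxy member is `CC(C)(C)O[C:8]1=[C:9](C#N)[C@@H:6]2[CH:4]=[CH:1][C@H:3]1O2` and the 2-methoxyphenyl member is `COc1ccccc1[C:8]1=[C:9](C#N)[C@H:6]2[CH:4]=[CH:1][C@@H:3]1O2`. Both are oxygen-bridged bicycles with a cyano group on C9, and C8 and C9 share a ring double bond. C3 and C6 are the bridgeheads that hold the oxygen bridge, while C1 and C4 form the other double bond. The group on C8 is the one change. C8 carries an oxygen in the tert-butoxy member and a ring carbon in the 2-methoxyphenyl member.

Here is the step as drawn for the tert-butoxy member: `CC(C)(C)O[C:8]1=[C:9](C#N)[C@H:6]2O[C@@H:3]1[CH:1]=[CH:4]2>>CC(C)(C)O[c:8]1[c:9](C#N)[cH:6]o[cH:3]1.[CH:4]#[CH:1]`. C6-C4 and C3-C1 break, C1 and C4 leave as acetylene, and a furan remains. Neither breaking bond touches C8 itself, but C8 is bonded directly to C3, one end of C3-C1.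

The forecaster reasoned that the breaking bonds would take on some polarity at the transition state. It expected the tert-butoxy oxygen to donate into an electron-poor end at C3. The cyano group on C9 should accept density at the other end. The forecaster judged that a twisted aryl ring would offer weak conjugation with C8. It thought the furan taking shape would reward oxygen donation strongly. The forecaster concluded that the tert-butoxy member would have the lower barrier, and it guessed a figure for the gap.

What follows is electronic energy at ωB97M-V/def2-TZVP on geometries from B3LYP-D3(BJ)/def2-SVP in the gas phase wherever nothing else is named, with each barrier counted from the reactant at its lowest located minimum. On the order of the two members: the blind forecast that the tert-butoxy member would have the lower barrier does not hold: the barrier in electronic energy above the reactant at its lowest located minimum at ωB97M-V/def2-TZVP//B3LYP-D3(BJ)/def2-SVP in the gas phase for the 2-methoxyphenyl member, 43.8 kcal/mol, is lower than that for the tert-butoxy member, 48.3 kcal/mol. The blind forecast of 2.0 kcal/mol for the gap by which the tert-butoxy member would lie below the other, both barriers taken in electronic energy above the reactant at its lowest located minimum at ωB97M-V/def2-TZVP//B3LYP-D3(BJ)/def2-SVP in the gas phase, came out 6.5 kcal/mol too large. Set side by side, the barrier in electronic energy above the reactant at its lowest located minimum at ωB97M-V/def2-TZVP//B3LYP-D3(BJ)/def2-SVP in the gas phase of the tert-butoxy member lies 4.5 kcal/mol above that of the 2-methoxyphenyl member.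

The transition states come next. The bond to ask about is C3-C1, on the side of the changed group. The bond orders are of Wiberg's kind, in the IAO basis and the charges are IAO charges, at B3LYP-D3(BJ)/def2-SVP. In the optimised structures, C3-C1 at the transition state of the 2-methoxyphenyl member, 2.16 Å, is shorter than that bond at the transition state of the tert-butoxy member, 2.25 Å. Across the other breaking bond and the remaining ring atoms, the two members are about the same in the C6-C4 distance, the charge on C6, the charge on C1 and the charge on C4, all at the transition state. At C3 itself, the charge on C3 at the transition state of the tert-butoxy member, 0.02 e, is more negative than that at the transition state of the 2-methoxyphenyl member, 0.06 e.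

Now each member on its own. For the tert-butoxy member, C6-C4 at the transition state of the tert-butoxy member, 2.15 Å, is shorter than C3-C1, 2.25 Å. For the 2-methoxyphenyl member, C6-C4 at the transition state of the 2-methoxyphenyl member, 2.16 Å, and C3-C1, 2.16 Å, are about the same, and C3-C1 and C6-C4 are about equally far along at the transition state of the 2-methoxyphenyl member. Along the path, the transition state is late in both members. As for where the step ends, the reaction energy in electronic energy between the separate, relaxed molecules of the two sides at ωB97M-V/def2-TZVP//B3LYP-D3(BJ)/def2-SVP in the gas phase for the 2-methoxyphenyl member, 19.7 kcal/mol, is lower than that for the tert-butoxy member, 24.5 kcal/mol. Back at the barriers, the barrier in electronic energy above the reactant at its lowest located minimum at B3LYP-D3(BJ)/def2-SVP in the gas phase for the tert-butoxy member, 43.4 kcal/mol, is higher than that for the 2-methoxyphenyl member, 39.8 kcal/mol.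

Does the C3-C1 distance go along with the barrier in this pair?

In this pair the lower barrier in electronic energy above the reactant at its lowest located minimum at ωB97M-V/def2-TZVP//B3LYP-D3(BJ)/def2-SVP in the gas phase goes with the shorter C3-C1 distance at the transition state.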